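What does the barrier of the step `[CH:7]#[N+:9][CH2-:2].C[C:8]#[C:5]c1cccc([N+](=O)[O-])c1>>C[C:8]1=[C:5](c2cccc([N+](=O)[O-])c2)[CH2:2][N:9]=[CH:7]1` amount to, and how many numbers can stand for it?

Two bonds have to be made, C7-C8 and C2-C5, and as drawn none has to be broken. C2 is the methylene end of `[CH:7]#[N+:9][CH2-:2]` and C7 is its other carbon, with N9 between them. In `C[C:8]#[C:5]c1cccc([N+](=O)[O-])c1`, C8 bears the methyl group and C5 bears the nitrophenyl group. In the same step the C8-C5 triple bond becomes a double bond, and so does the C7-N9 triple bond. The product `CC1=C(c2cccc([N+](=O)[O-])c2)CN=C1` holds a five-membered ring. The step drawn here, read from left to right, is a 1,3-dipolar cycloaddition of a nitrile ylide to an alkyne.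

Three questions are open. How high is the saddle point that separates the two molecules from this ring? Does that height stay one number when the kind of energy changes? Does it stay one number when the level of theory changes on the same geometries?

For the answer a convention is needed: unless something else is named, an energy here is an electronic energy at ωB97M-V/def2-TZVP on geometries from B3LYP-D3(BJ)/def2-SVP in the gas phase, and a barrier is counted from the separated molecules. On that footing the calculation assigns the step a barrier in electronic energy above the separated molecules at ωB97M-V/def2-TZVP//B3LYP-D3(BJ)/def2-SVP in the gas phase that comes to 9.7 kcal/mol.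

Now the kinds of energy, taken in turn. With the zero-point term the step shows a barrier in electronic energy with zero-point energy above the separated molecules at ωB97M-V/def2-TZVP//B3LYP-D3(BJ)/def2-SVP in the gas phase that comes to 10.8 kcal/mol. The next entry in the series is a barrier in enthalpy above the separated molecules at ωB97M-V/def2-TZVP//B3LYP-D3(BJ)/def2-SVP in the gas phase that comes to 10.3 kcal/mol.

The quantity that enters the rate constant of transition state theory is the reversible work, at constant temperature and pressure, of carrying the reactants in their standard state up to the saddle point.

For this step, that quantity appears as a barrier in free energy (harmonic, 1 atm) above the separated molecules at ωB97M-V/def2-TZVP//B3LYP-D3(BJ)/def2-SVP in the gas phase that comes to 22.8 kcal/mol. The treatment of the low modes is the next choice, and it yields a barrier in free energy (low modes after Grimme, 1 atm) above the separated molecules at ωB97M-V/def2-TZVP//B3LYP-D3(BJ)/def2-SVP in the gas phase that comes to 23.1 kcal/mol. The other standard state then gives a barrier in free energy (harmonic, 1 M) above the separated molecules at ωB97M-V/def2-TZVP//B3LYP-D3(BJ)/def2-SVP in the gas phase that comes to 20.9 kcal/mol. With both choices made, the step has a barrier in free energy (low modes after Grimme, 1 M) above the separated molecules at ωB97M-V/def2-TZVP//B3LYP-D3(BJ)/def2-SVP in the gas phase that comes to 21.2 kcal/mol.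

The level of theory is the remaining question, with the structures held as they are. On the geometries optimised at B3LYP-D3(BJ)/def2-SVP, the saddle point's and those of the minima on both sides, the barrier in electronic energy above the separated molecules in the gas phase comes to 6.9 kcal/mol at B3LYP-D3(BJ)/def2-SVP, 12.1 kcal/mol at B3LYP/6-31G(d), 10.1 kcal/mol at M06-2X/def2-TZVP, 11.2 kcal/mol at ωB97X-D/def2-TZVP and 9.7 kcal/mol at ωB97M-V/def2-TZVP.

Each level can also be set against the level of the geometries. For the smallest basis named, going from B3LYP-D3(BJ)/def2-SVP to B3LYP/6-31G(d)//B3LYP-D3(BJ)/def2-SVP, in electronic energy in the gas phase, raises the barrier, counted from the separated molecules, by 5.2 kcal/mol (this shift includes the effect of dropping the dispersion correction). In the same way, going from B3LYP-D3(BJ)/def2-SVP to M06-2X/def2-TZVP//B3LYP-D3(BJ)/def2-SVP, in electronic energy in the gas phase, raises the barrier, counted from the separated molecules, by 3.2 kcal/mol. The third comparison runs alike: going from B3LYP-D3(BJ)/def2-SVP to ωB97X-D/def2-TZVP//B3LYP-D3(BJ)/def2-SVP, in electronic energy in the gas phase, raises the barrier, counted from the separated molecules, by 4.3 kcal/mol.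

Where does the step lead? The step has a reaction energy in electronic energy between the minima at the two ends of the path at ωB97M-V/def2-TZVP//B3LYP-D3(BJ)/def2-SVP in the gas phase that comes to -88.9 kcal/mol. It also has a reaction energy in electronic energy between the minima at the two ends of the path at B3LYP-D3(BJ)/def2-SVP in the gas phase that comes to -84.0 kcal/mol.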